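`COC(=O)[C:5](F)=[CH2:1].FC(F)(F)[C:3](=[O:9])[O:10][OH:6]`

Notes for later, on an epoxidation. C5 carries a fluorine and the methyl ester group, and the double bond joins it to C1, a methylene end with nothing else on it. On the peroxy acid, C3 is the carbonyl carbon and carries the trifluoromethyl group. O9 is its double-bonded oxygen and O10 its singly bonded one, and O10 continues to O6, which holds H6. The whole step as drawn: `COC(=O)[C:5](F)=[CH2:1].FC(F)(F)[C:3](=[O:9])[O:10][OH:6]>>COC(=O)[C@@:5]1(F)[CH2:1][O:6]1.FC(F)(F)[C:3]([OH:9])=[O:10]`.

Now read it forward from the structures. O6 is the oxygen handed over to the alkene: the product has a three-membered ring made of C1, C5 and O6. So C1-O6 forms, C5-O6 forms, and C1-C5 drops to a single bond. C5 comes out as a stereocentre bearing the fluorine, the ester group, C1 and O6. To get free of the acid, O6 has to give up both of its old partners, so O6-O10 breaks and O6-H6 breaks. H6 has to land somewhere, and the drawn product puts it on O9: H6-O9 forms. Then look at the acid's carbon. C3-O9 drops to a single bond and O10-C3 rises to a double bond, so the two oxygens on C3 swap roles and trifluoroacetic acid is left. The fluorine, the ester group and the trifluoromethyl group stay where they were. That makes three bonds formed, two broken and three changing order, all eight changes in one step with one saddle point.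

How high is that saddle point?

No structure was relaxed in a solvent: each number there rests on single points at the gas-phase geometries and is set against the gas phase; energies are electronic, at B3LYP-D3(BJ)/def2-SVP, the barrier counted from the complex of the two partners; 0.5 kcal/mol or less counts as about the same. The calculation gives this step a barrier of 16.9 kcal/mol in the gas phase. In acetonitrile the conductor-like model lowers the barrier by 2.2 kcal/mol and SMD lowers it by 2.3 kcal/mol. In toluene the conductor-like model lowers the barrier by 1.1 kcal/mol and SMD lowers it by 1.0 kcal/mol. Of the two solvents in the conductor-like model, acetonitrile gives the lower barrier, by 1.1 kcal/mol. By charge is meant the IAO charge. The named atoms as drawn are C1, C5, O6, H6, O9, O10 and C3: at them C1-O6, C5-O6 and H6-O9 form, O6-H6 and O6-O10 break, C1-C5 and C3-O9 drop to single bonds, and O10-C3 rises to a double bond. The named atoms bear 0.29 e more charge, whatever its sign, at the transition state than at the reactant end of the path. Take 100 steps computed alike whose named atoms bear over 0.10 e more charge, signs aside, at the transition state: acetonitrile in the conductor-like model lowers the barrier in 62 of them, leaves it about the same in 21 and raises it in 17; this step is among the 62 with the lower barrier; in SMD acetonitrile lowers this step's barrier.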